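`C[N:7](C)CC1CC1.C#C[CH2:4][Br:8]`

Take nothing on trust, and begin with what is drawn. N7 is a tertiary amine nitrogen carrying two methyl groups and a cyclopropylmethyl group. C4 is a methylene carbon with Br8 on one side and a terminal alkyne on the other. The step as drawn is `C[N:7](C)CC1CC1.C#C[CH2:4][Br:8]>>C#C[CH2:4][N+:7](C)(C)CC1CC1.[Br-:8]`. The step drawn here, read from left to right, is a Menshutkin reaction (an amine with an alkyl halide). N7-C4 forms and C4-Br8 breaks. On the right, N7 bears a formal positive charge and Br8 stands alone as bromide.

The forecaster reasoned that the alkyne beside C4 would speed attack at that carbon. The forecaster thought that Br8 would leave readily as bromide. The forecaster guessed a figure for the barrier from these two points. The forecaster reasoned that attack at C4 and departure of Br8 were inseparable. It concluded that the path would run in one stage with no intermediate. The forecaster argued that charge separation would make the bromide depart ahead of full bond formation. It expected C4-Br8 to change before N7-C4. The forecaster reasoned that neutral partners turning into ions would draw the transition state toward the products. It assumed that the continuum would temper this shift. It judged that the transition state would be central.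

Now to the calculation. Barriers are counted from the complex of the two partners; the geometries were optimised in that medium too; unless something else is named they are given in electronic energy, in a conductor-like polarizable continuum model of acetonitrile, at B3LYP-D3(BJ)/ma-def2-SVP (with p functions on hydrogen). By bond order is meant the Wiberg bond order in the IAO basis.

Where on the path does the transition state stand? The transition state comes at 34% of the stretch of the path in which the bonds change. And what do N7-C4 and C4-Br8 look like there? 34% into the stretch of the path in which the bonds change, the electronic energy at B3LYP-D3(BJ)/ma-def2-SVP (with p functions on hydrogen) in a conductor-like polarizable continuum model of acetonitrile stands at 4.7 kcal/mol above the complex of the two partners; N7-C4 is 2.36 Å long (bond order 0.24), C4-Br8 is 2.40 Å long (0.53). As to its place: the blind forecast that the transition state would be central does not hold: judged by how far the bond changes have come, the transition state is early.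

How high is that saddle point? Here the calculation finds a barrier in electronic energy above the complex of the two partners at B3LYP-D3(BJ)/ma-def2-SVP (with p functions on hydrogen) in a conductor-like polarizable continuum model of acetonitrile that comes to 4.7 kcal/mol. Beside it stands a barrier in electronic energy above the complex of the two partners at ωB97M-V/def2-TZVP//B3LYP-D3(BJ)/ma-def2-SVP (with p functions on hydrogen) in a conductor-like polarizable continuum model of acetonitrile that comes to 11.1 kcal/mol. The blind forecast of 17.0 kcal/mol for the barrier in electronic energy above the complex of the two partners at B3LYP-D3(BJ)/ma-def2-SVP (with p functions on hydrogen) in a conductor-like polarizable continuum model of acetonitrile lies 12.3 kcal/mol over the calculated value.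

Do N7-C4 and C4-Br8 change together or one after the other? The blind forecast that C4-Br8 would change before N7-C4 along the path has the numbers leaning in its favour: the bond orders at the transition state put C4-Br8 ahead, though the lead is not wide enough on every measure for a firm call.

What of the shape of the path? The forecast that the path would run in one stage holds: the path runs in one stage.

Then look at Br8: what still ties it to C4? 94% into the stretch of the path in which the bonds change, the electronic energy at B3LYP-D3(BJ)/ma-def2-SVP (with p functions on hydrogen) in a conductor-like polarizable continuum model of acetonitrile stands at 17.5 kcal/mol below the complex of the two partners; N7-C4 is 1.69 Å long (bond order 0.81), C4-Br8 is 2.95 Å long (0.05). The point at 94% of that stretch is not the path's end: its energy stands 12.6 kcal/mol above the minimum at the product end of the path. The step has a reaction energy in electronic energy between the minima at the two ends of the path at B3LYP-D3(BJ)/ma-def2-SVP (with p functions on hydrogen) in a conductor-like polarizable continuum model of acetonitrile that comes to -30.1 kcal/mol.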